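`F[CH:1]1[CH:3]=[CH:5][CH:7]=[CH:4]1>>F[C:1]1=[CH:3][CH:5]=[CH:7][CH2:4]1`

`FC(F)(F)[CH:1]1[CH:3]=[CH:5][CH:7]=[CH:4]1>>FC(F)(F)[C:1]1=[CH:3][CH:5]=[CH:7][CH2:4]1`

The pair shown is made of two reactions of a single class: from left to right as drawn, a [1,5]-sigmatropic hydrogen shift each time.

In the fluoro member and the trifluoromethyl member alike, a five-membered carbon ring with two double bonds stands on each side of the arrow. On the left-hand side, C1 is the saturated ring atom, holding H1 and the group that varies. On the right-hand side, C4 is the saturated ring atom, holding the former H1 and a second hydrogen, and C1 is a doubly bonded ring carbon. H1-C1 breaks and H1-C4 forms; C1 and C4 are neighbours in the ring. C1-C3 rises to a double bond and C5-C7 rises to a double bond, while C3-C5 drops to a single bond and C7-C4 drops to a single bond. The one group that is changed is a fluorine atom in the fluoro member and a trifluoromethyl group in the trifluoromethyl member. On both sides it stands directly on C1, an atom whose bonds change.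

The reaction energies compared are electronic ones, for the gas phase; two reaction energies within 1.0 kcal/mol of each other are too close to call; otherwise the more negative one is named as the lower; at neither level is a structure relaxed again: reactants and products stand as optimised at B3LYP-D3(BJ)/def2-SVP; for both members the reaction energy is taken between the reactant and the product, each at its lowest located minimum, right-hand side less left-hand side.

At B3LYP/def2-SVP, -7.0 kcal/mol is computed as the reaction energy of the fluoro member, -2.8 kcal/mol as that of the trifluoromethyl member; the two differ by 4.2 kcal/mol, with the fluoro member the lower.

The fluoro member's reaction energy at B3LYP-D3(BJ)/def2-SVP amounts to -7.0 kcal/mol, the trifluoromethyl member's to -2.3 kcal/mol; the fluoro member's reaction energy is the lower of the two, by 4.7 kcal/mol.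

The trifluoromethyl member's reaction energy less the fluoro member's equals the energy of an exchange on paper, in which the trifluoromethyl member's reaction runs forwards and the fluoro member's backwards.

The fluoro member's reaction energy shifts by 0.0 kcal/mol between B3LYP/def2-SVP and B3LYP-D3(BJ)/def2-SVP; the trifluoromethyl member's shifts by +0.5 kcal/mol; the difference between the two changes by 0.5 kcal/mol, from +4.2 kcal/mol to +4.7 kcal/mol.

For this class the count runs over 146 pairs, which draw on 105 reactions: signs aside, the median is 0.6 kcal/mol for a reaction energy's shift and 0.4 kcal/mol for a difference's change, and 0.8 kcal/mol bounds the change in eight pairs out of ten; a lower member can be named at B3LYP/def2-SVP in 77 pairs: at B3LYP-D3(BJ)/def2-SVP the same member is lower in 68, the other in none, and the call is too close in 9; this pair is part of that count.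

In the case of one more pair from this class, the difference at B3LYP/def2-SVP is kept as the estimate at B3LYP-D3(BJ)/def2-SVP, with 0.8 kcal/mol either way covering eight cases out of ten; the ranking is kept in 68 of 77 ranked pairs; one reaction energy alone shifts by 0.6 kcal/mol in the median, more than the 0.4 kcal/mol of a difference but short of double; what is measured is the change of level, not the error of either level.

Carried over unchanged, this pair's difference would be off by 0.5 kcal/mol, within the 0.8 kcal/mol allowed; the fluoro member stays the lower member, at B3LYP/def2-SVP and at B3LYP-D3(BJ)/def2-SVP.

How often such an estimate holds was counted on some computed cases of the class; for further cases it may hold less often.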